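`C/[N+:3]([O-:7])=[CH:5]/C1CC1.CS[C:4]#[C:6]C`

Ring of five atoms where the bonds change: N3, O7, C4, C6 and C5, in `C/[N+:3]([O-:7])=[CH:5]/C1CC1.CS[C:4]#[C:6]C>>CS[C:4]1=[C:6](C)[C@@H:5](C2CC2)[N:3](C)[O:7]1`. Three of these atoms belong to the nitrone, the other two to the alkyne. In the nitrone, N3 has a formal positive charge and carries a methyl group and O7, which has a formal negative charge; N3 is double-bonded to C5, and C5 holds one hydrogen and a cyclopropyl group. The alkyne has a substituent at each end of its triple bond: C4 holds a methylthio group through the sulfur atom, and C6 holds a methyl group. Two bonds form. C5-C6 forms between the cyclopropyl-bearing carbon of the nitrone and the methyl-bearing carbon of the alkyne, and O7-C4 forms between the nitrone oxygen and the sulfur-bearing carbon of the alkyne. In the same step, C5-N3 drops to a single bond and the triple bond C6-C4 becomes a double bond. The product is a neutral ring of five atoms, with the formal charges on N3 and O7 gone and C5 now a stereocentre bearing four different groups.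

This reaction's class has a card (a summary in numbers, counted over reactions of one class), which rests on 57 reactions of our own computing; each is, as drawn, a 1,3-dipolar cycloaddition of a nitrone to an alkyne; they all pair a nitrone with a disubstituted alkyne. All energies here are electronic, at ωB97M-V/def2-TZVP//B3LYP-D3(BJ)/def2-SVP in the gas phase, and a barrier is measured from the separated molecules. Eight of ten barriers of the card lie between 6.5 kcal/mol and 14.5 kcal/mol; the median is 12.0 kcal/mol. As an estimate for a member left out, the median of the others has a mean absolute error of 2.3 kcal/mol; for 61% of the members it lies within two kcal/mol. For this reaction the estimate, the median of the other members, is 11.9 kcal/mol. This reaction's calculated barrier is 14.9 kcal/mol. Of the card's barriers eight in ten fill a range, and this one lies over its upper end. The estimate missed by 3.0 kcal/mol, too low; that is larger than the card's mean error of 2.3 kcal/mol. At the saddle point, for C5-C6 the card's middle eight tenths run from 2.07 Å to 2.28 Å, the card's estimate is 2.20 Å, the calculated length 2.14 Å; for O7-C4 the card's middle eight tenths run from 2.02 Å to 2.32 Å, the card's estimate is 2.12 Å, the calculated length 2.30 Å.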